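`CCOC(=O)/[CH:9]=[CH:4]/[O:5][CH2:1][C:3]#[CH:7]>>CCOC(=O)[C@H:9]([CH:7]=[C:3]=[CH2:1])[CH:4]=[O:5]`

`COc1ccc(/[CH:9]=[CH:4]/[O:5][CH2:1][C:3]#[CH:7])cc1>>COc1ccc([C@H:9]([CH:7]=[C:3]=[CH2:1])[CH:4]=[O:5])cc1`

The two reactions shown share their class: either one, taken from left to right as drawn, is a propargyl Claisen-type [3,3]-sigmatropic rearrangement to an allene.

The single change between the two reactions is the group on C9: the ethoxycarbonyl member carries an ethoxycarbonyl group there, the 4-methoxyphenyl member a 4-methoxyphenyl group. On the left-hand side of each reaction stands an ether: O5 joins C4 of the C9-C4 double bond to the methylene carbon C1, and C1 is bonded to C3 of the terminal C3-C7 triple bond. On the right-hand side stands an aldehyde with C4 as its carbonyl carbon and O5 as its oxygen; C4 is bonded to C9, and C9 also bears the allene chain C7, C3, C1, with its methylene end at C1. In both members the right-hand side has the new bond C9-C7, and O5-C1 is gone. C4-O5 rises to a double bond, C1-C3 rises to a double bond, C9-C4 drops to a single bond, and C3-C7 changes from a triple to a double bond. The changed group is bonded directly to C9 on both sides, an atom whose bonds change: on the left-hand side this is an alkene carbon, on the right-hand side the carbon that links aldehyde and allene.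

Neither the level nor the medium changes: each number is a reaction energy at B3LYP-D3(BJ)/def2-SVP in the gas phase; the structures of reactants and products were optimised once, at B3LYP-D3(BJ)/def2-SVP, and their harmonic frequencies come from that level too; lower means more negative or less positive, and a lower member is named only where the two differ by more than 1.0 kcal/mol; either member's reaction energy is a difference between the reactant and the product, each at its lowest located minimum: right-hand side less left-hand side; each free energy is that of ideal gases at 1 atm and 298.15 K. The reaction energies in electronic energy are -15.9 kcal/mol (the ethoxycarbonyl member) and -20.4 kcal/mol (the 4-methoxyphenyl member); the two differ by 4.5 kcal/mol, with the 4-methoxyphenyl member the lower. The ethoxycarbonyl member has a reaction energy of -18.2 kcal/mol in free energy, the 4-methoxyphenyl member one of -21.4 kcal/mol; the two differ by 3.2 kcal/mol, with the 4-methoxyphenyl member the lower. Run the 4-methoxyphenyl member's reaction forwards and the ethoxycarbonyl member's backwards, on paper: the energy of that exchange is the 4-methoxyphenyl member's reaction energy less the ethoxycarbonyl member's. The ethoxycarbonyl member's reaction energy shifts by -2.3 kcal/mol between electronic energy and free energy; the 4-methoxyphenyl member's shifts by -1.0 kcal/mol; the difference reads -4.5 kcal/mol in electronic energy and -3.2 kcal/mol in free energy and so changes by 1.3 kcal/mol. For this class the count runs over 79 pairs, which draw on 54 reactions: 0.9 kcal/mol is the median size of a difference's change, 1.2 kcal/mol that of a reaction energy's shift; in eight pairs out of ten the change is 1.5 kcal/mol or less; a lower member can be named in electronic energy in 69 pairs: in free energy the same member is lower in 67, the other in none, and the call is too close in 2; this pair is part of that count. For a pair of the class that was not counted, take the difference as it stands in electronic energy and use that value in free energy: eight pairs out of ten stay within 1.5 kcal/mol; the lower member stays the lower in 67 of 69 pairs that can be ranked; single reaction energies are shifted more, but less than twice as much: 1.2 kcal/mol against 0.9 kcal/mol in the median; the 1.5 kcal/mol reflects how the differences scatter, not how accurate the harmonic treatment is. In this pair the difference changes by 1.3 kcal/mol, within the rule's 1.5 kcal/mol; and the 4-methoxyphenyl member keeps the lower reaction energy from electronic energy to free energy.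

How often such an estimate holds was counted on some computed cases of the class; for further cases it may hold less often.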